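Question: for the rearrangement `[H]/[N:9]=[C:4](C)/[C:8](C)=[N:1]\[C:2](=O)[CH3:7]>>C[C:8]1([N:1]=[C:2]=O)[NH:9][C:4]1(C)[CH3:7]`, what would somebody who sees only the structures say about the barrier and the transition state, and what does the calculation give for each item?

The forecaster could see the two drawn structures, the list of bonds that change, and the method that was going to be used. It could see no energy, no distance and no bond order. The structures themselves say the following. The reactant `[H]/[N:9]=[C:4](C)/[C:8](C)=[N:1]\[C:2]([CH3:7])=O` is an open chain. At one end stands the imine nitrogen N9, which carries a hydrogen and is doubly bonded to C4. C4 is joined to C8, C8 is doubly bonded to N1, and N1 carries the acyl carbon C2 with its oxygen and its methyl carbon C7. In the product `C[C:4]1([CH3:7])[NH:9][C:8]1(C)[N:1]=[C:2]=O` the methyl carbon has moved: C7-C2 breaks and C7-C4 forms. The bond C8-N9 forms as well, so a ring of three atoms closes from N9, C4 and C8. C2 is left with N1 and the oxygen as its only neighbours, and C2-N1 rises to a double bond. C8-N1 drops to a single bond, and C4-N9 drops to a single bond. The reacting atoms make up a ring of six atoms at the transition state.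

From this picture the forecaster reasoned that the transfer of the methyl group would be the hardest part. It argued that a saturated carbon has neither a lone pair nor a pi system with which it could bridge the two ends of its journey. C7 was therefore expected to pass through a point where it is weakly bound on both sides. The forecaster judged such an alkyl shift to be among the most costly motions that one could draw, and it expected a very high barrier. The forecaster thought that closing the small ring and giving up the conjugated chain should put the product above the reactant in energy. The transition state should then look like the product, and the forecaster concluded that it would be late. The breaking bond C7-C2 was expected to be stretched as in an alkyl shift past its midpoint. The forecaster reasoned that the ring closure would go along with the electron shift set off by the departing methyl group, and that the distance between C8 and N9 should already be short.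

Now to the calculation, beginning with the geometry of the saddle point. The breaking bond starts with C7-C2 at 1.51 Å at the reactant end of the path, and the optimised saddle point has C7-C2 at 2.17 Å at the transition state. On this distance, the forecast of 2.10 Å for C7-C2 is 0.07 Å shorter than the calculated value and counts as a hit. The new bond of the methyl group appears with C7-C4 at 1.98 Å. For the ring closure the same structure shows C8-N9 at 2.17 Å. The forecast of 1.90 Å for C8-N9 is 0.27 Å shorter than the calculated value.

How far has each bond come at that point? A word on terms: by bond order is meant the Wiberg bond order in the IAO basis, by charge the IAO charge, at B3LYP-D3(BJ)/def2-SVP. In these terms C7-C2 stands at 69% of its change in bond order at the transition state, and C7-C4 stands at 53% of its change in bond order. For the bond that closes the ring, C8-N9 stands at 23% of its change in bond order. The motion along the reaction coordinate has a single imaginary frequency of 795i cm-1; of the stretching of the three forming and breaking bonds in the imaginary mode, C8-N9 makes up 4%. As for the sequence, along the path C7-C2 changes before C8-N9. On average the three forming and breaking bonds stand at 48% of their change in bond order at the transition state. Regarding the place of the saddle point on the path, the blind forecast that the transition state would be late does not hold: this is a central transition state.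

The energies remain. The convention is this: energies are given in electronic energy at M06-2X/def2-TZVP//B3LYP-D3(BJ)/def2-SVP in the gas phase, unless something else is named, and a barrier is counted from the minimum at the reactant end of the path. The two ends of the path are linked by a reaction energy of 0.3 kcal/mol in electronic energy between the minima at the two ends of the path at M06-2X/def2-TZVP//B3LYP-D3(BJ)/def2-SVP in the gas phase. Between them the calculation finds a barrier in electronic energy above the minimum at the reactant end of the path at M06-2X/def2-TZVP//B3LYP-D3(BJ)/def2-SVP in the gas phase that comes to 88.3 kcal/mol. The blind forecast of 70.0 kcal/mol for the barrier in electronic energy above the minimum at the reactant end of the path at M06-2X/def2-TZVP//B3LYP-D3(BJ)/def2-SVP in the gas phase lies 18.3 kcal/mol under the calculated value.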